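`COC/[CH:4]=[CH:1]/[CH2:3][O:2][C:5](C)=[CH2:8]`

Notes on this one, for later. Start with what sits on the reacting atoms. C4 has a methoxymethyl group and one hydrogen, and a double bond joins it to C1. C1 has one hydrogen and a single bond to the methylene carbon C3. C3 is bonded to the ether oxygen O2, and O2 to C5. C5 has a methyl group and a double bond to the methylene end C8. That gives a chain of six atoms, C4, C1, C3, O2, C5, C8, with a double bond at each end of it.

The drawn reaction: `COC/[CH:4]=[CH:1]/[CH2:3][O:2][C:5](C)=[CH2:8]>>COC[C@@H:4]([CH2:8][C:5](C)=[O:2])[CH:1]=[CH2:3]`.

Both sides hold the same atoms and neither drawing has a formal charge, so this is an isomerisation. Now walk through the product. C4 has kept its methoxymethyl group and its hydrogen and has picked up C8, so C8-C4 forms, a new carbon-carbon bond between the two ends of the chain. O2 is gone from C3, so O2-C3 breaks. C5 now carries O2 as a ketone oxygen, with the methyl group still on it: C5-O2 rises to a double bond and C8-C5 drops to a single bond. At the other end of the chain, C1 and C3 make up a terminal vinyl group on C4: C3-C1 rises to a double bond and C1-C4 drops to a single bond. The methoxymethyl group and the methyl group stay outside all this: neither has a bond that changes. In the product C4 bears four different substituents, and it is drawn as one stereoisomer. All six bond changes belong to the same step. At the saddle point the reacting atoms form a ring of six atoms, in a boat shape.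

Each number in a solvent rests on single points at the gas-phase geometries, in electronic energy at B3LYP-D3(BJ)/def2-SVP, and is set against the gas phase; the barrier is counted from the minimum at the reactant end of the path; up to 0.5 kcal/mol counts as about the same. The calculation finds a barrier of 29.5 kcal/mol in the gas phase for the step. Acetonitrile lowers the barrier by 1.4 kcal/mol in the conductor-like model and lowers it by 0.8 kcal/mol in SMD. Toluene lowers the barrier by 0.7 kcal/mol in the conductor-like model and lowers it by 0.4 kcal/mol in SMD: the second counts as about the same as in the gas phase. Of the two solvents in the conductor-like model, acetonitrile gives the lower barrier, by 0.7 kcal/mol. By charge is meant the IAO charge.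

The labelled atoms are C1, O2, C3, C4, C5 and C8 as drawn: C8-C4 forms, O2-C3 breaks, C5-O2 rises to a double bond, C3-C1 rises to a double bond, C8-C5 drops to a single bond and C1-C4 drops to a single bond.

The labelled atoms bear 0.16 e more charge, whatever its sign, at the transition state than at the reactant end of the path. Take 100 steps computed alike whose labelled atoms bear over 0.10 e more charge, signs aside, at the transition state: acetonitrile in the conductor-like model lowers the barrier in 64 of them, leaves it about the same in 20 and raises it in 16; this step is among the 64 with the lower barrier; in SMD acetonitrile lowers this step's barrier.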